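Let us put both on the board: `C/[N:13]=[CH:2]\N.C[N:11](C)[CH3:12]>>C[N:13]([CH:2](N)[N:11](C)C)[CH3:12]` is the first reaction, and `O=[C:8]1[N:6]=[CH:4][C:14](=[O:3])N[CH2:9]1>>O=[C:8]=[N:6][CH:4]1[O:3][C:14]12N[CH2:9]2` is the second reaction. Do two barriers like these keep their order and their distance from each other when we walk from electronic energy all the way to free energy?

We leave the question open and read the drawings, beginning with the first reaction. One partner is `C/[N:13]=[CH:2]\N`, an amidine. N13 carries a methyl group and is doubly bonded to C2, and C2 carries one hydrogen and an amino group. The other partner is `C[N:11](C)[CH3:12]`, trimethylamine. N11 holds three methyl groups, and C12 is one of them.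

Now we follow the bonds. N11-C2 forms, and the amine nitrogen is then attached to the amidine carbon. C12-N11 breaks and C12-N13 forms; the methyl group leaves one nitrogen and arrives on the other with its three hydrogens still on it. C2-N13 drops to a single bond. At the transition state the reacting atoms C2, N13, C12 and N11 form a ring of four atoms. What we hold at the end is `C[N:13]([CH:2](N)[N:11](C)C)[CH3:12]`. In it C2 is bonded to three nitrogens: the untouched amino group and two dimethylamino groups, one built on N11 and one on N13. The double bond of the amidine is gone from the drawing, and the two partners have been joined through C2.

We turn to the second reaction. Its reactant `O=[C:8]1[N:6]=[CH:4][C:14](=[O:3])N[CH2:9]1` is a six-membered ring. Going round it we meet C8, N6, C4, C14, an unlabelled nitrogen with its hydrogen, and C9. C8 is a carbonyl carbon, N6 is doubly bonded to C4, C14 is a carbonyl carbon whose oxygen is O3, and C9 is a methylene group.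

What changes in the second reaction? C9-C8 breaks, and the six-membered ring is opened there. C9-C14 forms, which closes a three-membered ring of C9, C14 and the unlabelled nitrogen. C4-O3 forms, which closes a three-membered ring of C4, O3 and C14. Along the way C14-O3 drops to a single bond, C4-N6 drops to a single bond, and C8-N6 rises to a double bond. At the transition state the reacting atoms C9, C8, N6, C4, O3 and C14 form a ring of six atoms. The product is `O=[C:8]=[N:6][CH:4]1[O:3][C:14]12N[CH2:9]2`. C8 now sits in an isocyanate group that hangs from C4 through N6, and the two three-membered rings, one with oxygen and one with nitrogen, share the atom C14.

Where are the two alike, read off the board? In each, two bonds form and one breaks. In each, a double bond between carbon and nitrogen ends up single. In each, a carbon group moves over with its hydrogens still attached: a methyl group from nitrogen to nitrogen, a methylene group from carbon to carbon. And where do they part? One is built of carbon, nitrogen and hydrogen and has a ring in none of its drawn molecules. The other carries two oxygens, starts from a ring and ends with two rings and a cumulated pair of double bonds. The rings at the two transition states have four and six atoms. There is plenty here that differs, and we keep that in mind.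

Counting what goes in, the first reaction starts from two molecules, the second reaction from one; in neither is a hydrogen among the atoms whose bonds form or break.

Now we need energies.

The level is ωB97M-V/def2-TZVP on geometries from B3LYP-D3(BJ)/def2-SVP in the gas phase throughout; the first reaction's barriers are counted from the separated molecules, the second's from the minimum at the reactant end of the path. Temperature 298.15 K; zero-point and thermal terms from the frequencies at B3LYP-D3(BJ)/def2-SVP.

The first reaction's barrier in kcal/mol: electronic energy 78.9; with zero-point energy 78.7; enthalpy 78.2; free energy (harmonic, 1 atm) 90.2; free energy (low modes after Grimme, 1 M) 88.6. The barrier of the second reaction, kind by kind, in kcal/mol: 88.0 (electronic energy), 85.1 (with zero-point energy), 85.1 (enthalpy), 85.4 (free energy, harmonic, 1 atm), 85.2 (free energy, low modes after Grimme, 1 M).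

We look at the step where the free energy enters: going from enthalpy to free energy (harmonic, 1 atm) moves the first reaction's barrier by +12.0 kcal/mol and the second reaction's by +0.3 kcal/mol: the first reaction's step is the higher by 11.7 kcal/mol. How do these two steps sit among other computed reactions? For the one, +12.0 kcal/mol is the first reaction's step from enthalpy to free energy; the 1,311 computed reactions from two molecules have a median of +12.4 kcal/mol, with the first tenth at +10.4 kcal/mol and the last at +14.0 kcal/mol: it lies between the two tenths. For the other, +0.3 kcal/mol is the second reaction's step from enthalpy to free energy; the 7,019 computed reactions from one molecule have a median of +0.4 kcal/mol, with the first tenth at -0.7 kcal/mol and the last at +1.7 kcal/mol: it lies between the two tenths.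

One bookkeeping point remains, the standard state.

Moving the standard state from 1 atm to 1 M lowers the free-energy barrier by 1.9 kcal/mol at 298.15 K (RT ln 24.46) where two molecules become one saddle point, as in the first reaction, and leaves it as it is where one species goes in, as in the second reaction.

That brings us back to the question at the top of the board: the second reaction's barrier is the higher by 9.1 kcal/mol in electronic energy and the lower by 3.4 kcal/mol in free energy (low modes after Grimme, 1 M): the two have changed places. Across other computed pairs, the step from enthalpy to free energy is the higher for the reaction from two molecules, as in 100 of 100 pairs of this kind.

Where two molecules must meet, the saddle point has less freedom of motion than the separate molecules; the entropy lost, times the temperature, adds to the free-energy barrier.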